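How high is the barrier to turning this amide about its central bond? We put the molecule on the board: `o1c2c([c:7]([NH:4][C:5](=[O:1])[c:3]3cccc[cH:6]3)c1C(NNC(=O)c1ccccc1)=O)ccc(C(F)(F)F)n2` The moving part is C5-N4, which joins the carbonyl carbon to the nitrogen. C5 carries O1 and, through C3, a phenyl ring. N4 carries H4 and C7, a carbon of the furan ring, which is fused to a pyridine ring bearing a trifluoromethyl group. The carbon beside C7 in that furan ring holds the hydrazide chain. The motion is a turn about the carbon-nitrogen bond in an N-aryl amide. H4 and C7 trade places: H4 is on the side of O1 in the form it leaves, C7 in the form it reaches. The source of the energies and structures is OrbMol v2 (a neural network potential).

A forecaster was given the drawing, the type of step and a note on the start, and no number. The forecaster read the start as the uncommon cis amide, with the fused ring system on C7 crowding the benzoyl phenyl ring from the same side. The end, the ordinary trans amide, was judged clearly more stable: the two rings moved apart, the dipoles lined up better, and H4 reached the neighbouring hydrazide carbonyl oxygen to form a hydrogen-bonded ring. The forecaster reasoned that a gas-phase calculation would reward such contacts, though the start might recover some ground if the hydrazide hydrogen found O1. The barrier from the cis form looked modest, as the nitrogen lone pair was already partly drawn into the electron-poor heteroaryl ring and the carbonyl was conjugated with phenyl, which weakened the resonance that rotation had to break. At the transition state, the forecaster pictured N4 pyramidalising while C5-N4 lost its double-bond character and stretched.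

We now turn to the calculation. The zero is the starting minimum, in gas-phase electronic energy. We read off a climb of 8.9 kcal/mol to the saddle point. The barrier rests on one starting conformer. The guess of 12.5 kcal/mol for the barrier ended up 3.6 kcal/mol too high. The second minimum sits 5.4 kcal/mol below the first, and the board also carries 14.3 kcal/mol for the reverse step. The guess for end minus start, -6.0 kcal/mol, was 0.6 kcal/mol too low. OrbMol v2 was built to copy ωB97M-V in def2-TZVPD.

Next we trace the atoms along the path, one coordinate at a time. C5-N4 goes from 1.38 Å through 1.45 Å in the transition structure to 1.37 Å. The forecast of 1.44 Å for the axis at the transition state came out 0.01 Å too short. C5-O1 stands at 1.20 Å at the saddle point, against 1.21 Å in the form it leaves and 1.22 Å in the form it reaches. The total of the bond angles around N4 reads about 340° in the transition structure, against 360° in the form it leaves and 359° in the form it reaches. At the transition state the dihedral angle O1-C5-N4-H4 comes to 63°; it is about 20° in the form it leaves and about 170° in the form it reaches. At the transition state the dihedral angle O1-C5-N4-C7 comes to -66°; it is about -170° in the form it leaves and about 0° in the form it reaches. At the saddle point both groups on N4 lean toward O1, one on each face of the carbonyl plane. We then look beyond the central atoms. The group joined through C7-N4 turns as well. C5-C3 turns as well on the way. At the saddle point the twist about C5-C3 (zero when flat) comes to about 0°; it is about 40° in the form it leaves and about 20° in the form it reaches. We end with the other route on the board. Just one of the two ways over the top was followed.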